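A: Take this structure: `c1c(cccc1Cl)-c1ccc([C@H:6]2[N:4]([C:3]([c:1]3nccn[cH:2]3)=[O:5])[CH2:7]CC2)cn1`

B: Begin at the chlorine. It sits on a benzene ring, meta to the bond that joins this ring to a pyridine ring.

A: That bond lands on the pyridine carbon beside the ring nitrogen. Across the pyridine ring, the opposite carbon carries C6.

B: Behind the energies and coordinates stands OrbMol v2, which is a neural network potential.

A: Go on with the walk. C6 holds a hydrogen, drawn with a defined configuration, and belongs to a pyrrolidine ring. The ring runs on through its methylene carbons to C7, and C7 and C6 both meet at N4.

B: N4 carries the last group, an acyl unit. C3 is its carbonyl carbon, O5 is its oxygen, and C3 is bonded to C1 of a pyrazine ring, with C2 as the ring carbon beside C1.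

A: What moves here?

B: The step is a turn around the bond from carbon to nitrogen of a tertiary amide.

A: N4 brings C6 and C7 to that bond, and C3 brings O5 and C1. The drawing leaves the arrangement open. Which ring carbon lies beside O5 at each end?

B: C6 and C7 trade places: C6 is on the side of O5 in the starting form, C7 in the final form.

A: How do those carbons stand midway?

B: At the top of the barrier C6 and C7 straddle the carbonyl plane and lean toward O5. The torsion O5-C3-N4-C7 reads 58° at the top of the barrier, against about 160° in the starting form and about -5° in the final form. The dihedral angle O5-C3-N4-C6 goes from about 0° in the starting form to -60° at the top of the barrier and to about 180° in the final form.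

A: What happens to the bond itself, and to the carbonyl?

B: In the starting form C3-N4 is 1.35 Å, at the top of the barrier 1.43 Å, in the final form 1.36 Å. C3-O5 is 1.22 Å in the starting form, 1.21 Å at the top of the barrier and 1.22 Å in the final form.

A: Does N4 keep its shape along the way?

B: The sum of the three bond angles at N4 reads about 330° at the top of the barrier, against 358° in the starting form and 360° in the final form.

A: And what does the pyrazine ring do?

B: C3-C1 turns as well on the way. The twist about C3-C1 (zero when flat) reads about 10° at the top of the barrier, against about 25° in the starting form and about 75° in the final form. At the top of the barrier C3-C1 reads 1.50 Å; it is 1.51 Å in the starting form and 1.51 Å in the final form.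

A: Is this the only way round?

B: Just one of the two paths over the top was computed.

A: What stands behind the energies?

B: OrbMol v2 imitates ωB97M-V with def2-TZVPD.

A: Where do we count from, and how far is the climb?

B: Values are gas-phase electronic energy, measured from the starting form. The motion crosses a 16.0 kcal/mol barrier. A single initial conformer lies behind the barrier.

A: How do the two ends compare?

B: Counted from the start, the final form is 1.5 kcal/mol higher. That leaves 14.5 kcal/mol for the reverse step.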